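`O=[N+]([O-])c1ccc([N:4]=[N+:1]=[N-:2])cc1.C[C:8]#[C:5]Br`

Trust nothing yet but the drawing. N4 of the azide carries a benzene ring, and that ring bears a nitro group para to N4. N1 stands in the middle of the azide chain, joined to N4 on one side and to N2 on the other; N2 is the terminal nitrogen and carries no substituent. On the other partner, C8 carries a methyl group, C5 carries a bromine atom, and a triple bond joins C8 to C5. Neither carbon bears a hydrogen.

The whole change stands in one line: `O=[N+]([O-])c1ccc([N:4]=[N+:1]=[N-:2])cc1.C[C:8]#[C:5]Br>>C[c:8]1[n:4](-c2ccc([N+](=O)[O-])cc2)[n:1][n:2][c:5]1Br`. On the right-hand side the two partners have become one molecule with a five-membered ring of three nitrogens and two carbons. Two new bonds are drawn, N4-C8 and N2-C5. The methyl group stays on C8, the bromine stays on C5, and the benzene ring stays on N4.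

The step drawn here, read from left to right, is a 1,3-dipolar cycloaddition of an azide to an alkyne.

A drawing gives neither distances nor energies. For those the calculation has to speak, and its terms need stating. By bond order is meant the Wiberg bond order in the IAO basis, by charge the IAO charge. Unless something else is named, an energy here is an electronic energy at B3LYP-D3(BJ)/def2-SVP in the gas phase, and a barrier is counted from the complex of the two partners.

Where does the transition state lie? The transition state comes at 27% of the stretch of the path in which the bonds change. How far have the two forming bonds come at that place? The two forming bonds have made 21% of their change in bond order at the transition state, on average: by that measure (under 40% early, over 60% late) it is early; where it lies on the way, in per cent of the stretch, is another measure.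

Now the height: how high does the path climb to reach the transition state? The calculation gives a barrier in electronic energy above the complex of the two partners at B3LYP-D3(BJ)/def2-SVP in the gas phase that comes to 22.8 kcal/mol. Right beside it stands a barrier in electronic energy above the complex of the two partners at ωB97M-V/def2-TZVP//B3LYP-D3(BJ)/def2-SVP in the gas phase that comes to 26.8 kcal/mol.

Look at two pairs of atoms, N4 with C8 and N2 with C5: how far apart do they stand on the climb, and what bond order does each pair carry? 26% into the stretch of the path in which the bonds change, the electronic energy at B3LYP-D3(BJ)/def2-SVP in the gas phase stands at 22.7 kcal/mol above the complex of the two partners; N4-C8 is 2.32 Å long (bond order 0.21), N2-C5 is 2.14 Å long (0.30).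

Keep watching the same two pairs, N4 with C8 and N2 with C5. What do they show past the transition state? 76% into that stretch the energy stands at -14.3 kcal/mol; N4-C8 is 1.83 Å long (bond order 0.82), N2-C5 is 1.46 Å long (1.10).

Finished there? At 76% of that stretch the path is not yet at its end: the energy there lies 49.7 kcal/mol above the minimum at the product end of the path. The step has a reaction energy of -64.0 kcal/mol in electronic energy between the minima at the two ends of the path at B3LYP-D3(BJ)/def2-SVP in the gas phase.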